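`C[C@@]12C(=O)C[C@@H:7]1[NH:1]2`

Bonds for this step: C7-H7 breaks and N1-H7 forms. That is the whole list. Only one atom moves, H7, and it goes from a carbon to the nitrogen right next to it.

The reactant is `C[C@@]12C(=O)C[C@@H:7]1[NH:1]2`. N1 bridges two ring carbons: C7, which carries H7, and the carbon that bears the methyl group. These three atoms make the small nitrogen ring, which shares an edge with a four-membered carbon ring holding the ketone. N1 starts with one hydrogen of its own. In the product `C[C@@]12C(=O)C[C-:7]1[NH2+:1]2` the skeleton is unchanged, N1 holds two hydrogens and a formal positive charge, and C7 has no hydrogen and a formal negative charge. The two charges sit on neighbouring atoms.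

H7 passes between two atoms that are already bonded, so at the saddle point the reacting atoms N1, C7 and H7 form a ring of three atoms.

Questions to keep open. How high is the barrier for such a shift? How much does that number move when the same saddle point and minima are taken to another level?

Convention for my energies, noted once: the level is B3LYP-D3(BJ)/def2-SVP in the gas phase and the energies are given in electronic energy, unless something else is named; a barrier is counted from the minimum at the reactant end of the path.

Shifts come ahead of the barriers. Leaving out the dispersion correction while keeping the basis set: set against B3LYP-D3(BJ)/def2-SVP, B3LYP/def2-SVP//B3LYP-D3(BJ)/def2-SVP moves the barrier, counted from the minimum at the reactant end of the path, by 0.2 kcal/mol, which counts as about the same, both in electronic energy in the gas phase. Then the change of both the functional and the basis set: set against B3LYP-D3(BJ)/def2-SVP, M06-2X/def2-TZVP//B3LYP-D3(BJ)/def2-SVP moves the barrier, counted from the minimum at the reactant end of the path, by 0.2 kcal/mol, which counts as about the same, both in electronic energy in the gas phase.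

Now the barriers themselves, in the same order of levels. The calculation gives a barrier in electronic energy above the minimum at the reactant end of the path at B3LYP-D3(BJ)/def2-SVP in the gas phase that comes to 65.7 kcal/mol. For the next level the calculation gives a barrier in electronic energy above the minimum at the reactant end of the path at B3LYP/def2-SVP//B3LYP-D3(BJ)/def2-SVP in the gas phase that comes to 65.9 kcal/mol. For the third it gives a barrier in electronic energy above the minimum at the reactant end of the path at M06-2X/def2-TZVP//B3LYP-D3(BJ)/def2-SVP in the gas phase that comes to 65.9 kcal/mol.

What does the charge-separated product cost relative to the reactant? The calculation gives a reaction energy of 50.3 kcal/mol in electronic energy between the minima at the two ends of the path at B3LYP-D3(BJ)/def2-SVP in the gas phase. Next comes a reaction energy of 50.8 kcal/mol in electronic energy between the minima at the two ends of the path at B3LYP/def2-SVP//B3LYP-D3(BJ)/def2-SVP in the gas phase. The third level yields a reaction energy of 48.7 kcal/mol in electronic energy between the minima at the two ends of the path at M06-2X/def2-TZVP//B3LYP-D3(BJ)/def2-SVP in the gas phase.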